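`CC(C)O/[CH:2]=[CH:5]\[CH2:4][O:6][C:3]#[N:9]>>CC(C)O[C@@H:2]([CH:5]=[CH2:4])[N:9]=[C:3]=[O:6]`

`c1ccc(/[CH:2]=[CH:5]\[CH2:4][O:6][C:3]#[N:9])nc1>>c1ccc([C@@H:2]([N:9]=[C:3]=[O:6])[CH:5]=[CH2:4])nc1`

As drawn, from left to right, either reaction is a [3,3]-sigmatropic rearrangement of an allylic cyanate or thiocyanate to an isocyanate or isothiocyanate.

One change separates the two structures: the group on C2. The isopropoxy member carries an isopropoxy group there, joined to C2 through its oxygen; the 2-pyridyl member carries a 2-pyridyl group, joined to C2 through the ring carbon next to the ring nitrogen of a six-membered ring. The rest of the chain is the same in both. Each reactant is an allylic cyanate: C2 is double-bonded to C5, C5 is joined to the methylene carbon C4, C4 to O6, and O6 to C3, which is triple-bonded to N9. In both reactions N9-C2 forms and O6-C4 breaks, and the reacting atoms make a ring of six atoms at the transition state. Around that ring, C5-C2 drops to a single bond, C4-C5 rises to a double bond, C3-O6 rises to a double bond, and N9-C3 goes from triple to double. The changed group stands directly on C2, an atom that gains a bond. The products are allylic isocyanates: C2 ends up holding hydrogen, the changed group, the isocyanate nitrogen N9, and a vinyl group made of C5 and C4.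

The energies at both levels rest on the geometries optimised at B3LYP-D3(BJ)/def2-SVP; a gap is called only where it is larger than 1.0 kcal/mol; a barrier means, for both members, the height above the reactant at its lowest located minimum; the barriers are told in electronic energy, in the gas phase.

At B3LYP/def2-SVP, the isopropoxy member has a barrier of 10.6 kcal/mol and the 2-pyridyl member one of 19.2 kcal/mol: the two lie 8.6 kcal/mol apart, and the isopropoxy member has the lower barrier.

At B3LYP-D3(BJ)/def2-SVP the barrier is 9.3 kcal/mol for the isopropoxy member and 15.5 kcal/mol for the 2-pyridyl member; the isopropoxy member's is the lower by 6.2 kcal/mol.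

The barriers move by -1.3 kcal/mol for the isopropoxy member and by -3.7 kcal/mol for the 2-pyridyl member between B3LYP/def2-SVP and B3LYP-D3(BJ)/def2-SVP; the gap, the 2-pyridyl member's barrier less the isopropoxy member's, goes from +8.6 kcal/mol to +6.2 kcal/mol: a move of 2.4 kcal/mol.

With 206 pairs of 148 reactions of this class counted, a gap moves by 0.5 kcal/mol in the median where a barrier moves by 1.5 kcal/mol (sizes alone), and by 1.2 kcal/mol or less in eight pairs of ten; 144 of the pairs have a gap that is called at B3LYP/def2-SVP: at B3LYP-D3(BJ)/def2-SVP the order is kept in 132 of these, turned round in none and too close to call in 12; this pair is among those counted.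

Where a further pair of the class comes in, the gap at B3LYP-D3(BJ)/def2-SVP is usually found within 1.2 kcal/mol of the gap at B3LYP/def2-SVP; a barrier by itself moves by 1.5 kcal/mol in the median, at least twice as far as a gap (0.5 kcal/mol); how true either level is lies outside these numbers.

This pair's gap moves by 2.4 kcal/mol, beyond the 1.2 kcal/mol that eight of ten keep; the pair's order holds: the isopropoxy member has the lower barrier at B3LYP/def2-SVP and at B3LYP-D3(BJ)/def2-SVP.

How often such an estimate holds was counted on some computed cases of the class; for further cases it may hold less often.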